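Let us start with the drawing and leave the energies aside for now. The reaction as drawn is `O=[C:2]1[C@H:9]2[CH:3]=[C:8](C(F)(F)F)[C@@H:6]([O:5]1)[CH:7]=[C:4]2Br>>O=[C:2]=[O:5].FC(F)(F)[c:8]1[cH:3][cH:9][c:4](Br)[cH:7][cH:6]1`. The carbonyl carbon C2 carries its exocyclic oxygen and is bonded to the ring oxygen O5 and to the bridgehead carbon C9. O5 is bonded in turn to the other bridgehead, C6. Two further bridges join C9 and C6: the double bond C3-C8 and the double bond C4-C7. The trifluoromethyl group stands on C8, right next to C6, and the bromine stands on C4, right next to C9. So each reacting bridgehead has one of the two substituted alkene carbons beside it.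

Two bonds break, C9-C2 and C6-O5. O5-C2 rises to a double bond, and the bridge of C2 and O5 leaves as carbon dioxide. The six carbons C3, C4, C6, C7, C8 and C9 stay joined in a ring, and on the right of the arrow that ring is a benzene ring bearing both substituents. As drawn, from left to right, this step is a retro-Diels-Alder loss of carbon dioxide from the bicyclic adduct of a 2-pyrone and an alkyne.

How high is the saddle point of this step, and what energy separates the two sides? And what do other levels give for this same saddle point?

The saddle point and the minima on both sides are optimised at B3LYP-D3(BJ)/def2-SVP, and every other level here is a single point on those structures. What follows is electronic energy at B3LYP-D3(BJ)/def2-SVP in the gas phase wherever nothing else is named, with each barrier counted from the reactant at its lowest located minimum. For the step itself the calculation gives a barrier above the reactant at its lowest located minimum, in electronic energy at B3LYP-D3(BJ)/def2-SVP in the gas phase that comes to 15.0 kcal/mol. The two sides of the arrow are separated by a -49.0 kcal/mol reaction energy between the separate, relaxed molecules of the two sides, in electronic energy at B3LYP-D3(BJ)/def2-SVP in the gas phase.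

We keep the structures and turn to B3LYP-D3(BJ)/def2-TZVP. What stands on the board now? The saddle point carries a barrier above the reactant at its lowest located minimum, in electronic energy at B3LYP-D3(BJ)/def2-TZVP//B3LYP-D3(BJ)/def2-SVP in the gas phase that comes to 13.3 kcal/mol. Beside it we write a -54.5 kcal/mol reaction energy between the separate, relaxed molecules of the two sides, in electronic energy at B3LYP-D3(BJ)/def2-TZVP//B3LYP-D3(BJ)/def2-SVP in the gas phase. Set against B3LYP-D3(BJ)/def2-SVP, B3LYP-D3(BJ)/def2-TZVP//B3LYP-D3(BJ)/def2-SVP lowers the barrier, counted from the reactant at its lowest located minimum, by 1.7 kcal/mol, both in electronic energy in the gas phase.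

Next on the board is M06-2X/6-31G(d). This single point assigns the step a barrier above the reactant at its lowest located minimum, in electronic energy at M06-2X/6-31G(d)//B3LYP-D3(BJ)/def2-SVP in the gas phase that comes to 21.1 kcal/mol. For the two sides we note a -43.3 kcal/mol reaction energy between the separate, relaxed molecules of the two sides, in electronic energy at M06-2X/6-31G(d)//B3LYP-D3(BJ)/def2-SVP in the gas phase. Set against B3LYP-D3(BJ)/def2-SVP, M06-2X/6-31G(d)//B3LYP-D3(BJ)/def2-SVP raises the barrier, counted from the reactant at its lowest located minimum, by 6.1 kcal/mol, both in electronic energy in the gas phase.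

We keep that name and take the next basis set, M06-2X/def2-TZVP. Its entry for the step is a barrier above the reactant at its lowest located minimum, in electronic energy at M06-2X/def2-TZVP//B3LYP-D3(BJ)/def2-SVP in the gas phase that comes to 20.1 kcal/mol. Under it goes a -48.4 kcal/mol reaction energy between the separate, relaxed molecules of the two sides, in electronic energy at M06-2X/def2-TZVP//B3LYP-D3(BJ)/def2-SVP in the gas phase. Set against B3LYP-D3(BJ)/def2-SVP, M06-2X/def2-TZVP//B3LYP-D3(BJ)/def2-SVP raises the barrier, counted from the reactant at its lowest located minimum, by 5.1 kcal/mol, both in electronic energy in the gas phase.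

One level remains, ωB97M-V/def2-TZVP. What does it assign to this saddle point? The entry is a barrier above the reactant at its lowest located minimum, in electronic energy at ωB97M-V/def2-TZVP//B3LYP-D3(BJ)/def2-SVP in the gas phase that comes to 19.7 kcal/mol. For the two sides we add a -45.8 kcal/mol reaction energy between the separate, relaxed molecules of the two sides, in electronic energy at ωB97M-V/def2-TZVP//B3LYP-D3(BJ)/def2-SVP in the gas phase. Set against B3LYP-D3(BJ)/def2-SVP, ωB97M-V/def2-TZVP//B3LYP-D3(BJ)/def2-SVP raises the barrier, counted from the reactant at its lowest located minimum, by 4.7 kcal/mol, both in electronic energy in the gas phase.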